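`C[c:1]1[n:5][cH:11][cH:10][n:8][n:3]1.CO[CH:7]=[CH2:2]`

A methyl group sits on C1 of the azine `C[c:1]1[n:5][cH:11][cH:10][n:8][n:3]1`, and a single hydrogen on C10. These two carbons lie opposite each other in its six-membered ring, which holds three nitrogen atoms: N3, N5 and N8. The alkene `CO[CH:7]=[CH2:2]` carries a methoxy group and a hydrogen on C7, while C2 is a methylene end. The one molecule on the product side is `CO[C@@H:7]1[C@@H:10]2[CH:11]=[N:5][C@@:1](C)([N:3]=[N:8]2)[CH2:2]1`.

The step drawn here, read from left to right, is a Diels-Alder reaction of an azine with an alkene or allene.

Which atoms of the two molecules become bonded? C1-C2 forms, joining the methylene end to the carbon with the methyl group. C10-C7 forms, joining the carbon with the methoxy group to the ring carbon with the hydrogen.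

Does any pair of atoms come apart entirely? Every pair bonded on the left is still bonded on the right. What is gone is the double bond of the alkene: C2-C7 drops to a single bond.

What becomes of the azine ring? Each of the ring bonds C1-N3, C1-N5, N8-C10 and C11-C10 drops to a single bond. N3-N8 rises to a double bond, and N5-C11 rises to a double bond.

What skeleton results? C1 and C10 are now bridgeheads, linked by three bridges of two atoms each, and the product is drawn with a defined configuration at C1, C7 and C10.

Geometries, harmonic frequencies and energies are all computed at B3LYP-D3(BJ)/def2-SVP in the gas phase; the two reaction energies told here are taken between the separate, relaxed molecules of the two sides, as the product side's energy less the reactant side's; in this class two molecules become one; each species counts as an ideal gas at 1 atm, 298.15 K.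

In electronic energy the reaction energy is -10.0 kcal/mol, in free energy 7.8 kcal/mol: this step's correction comes to +17.8 kcal/mol.

Two molecules end as one, so free motion has turned into vibration: the entropy term alone comes to +15.3 kcal/mol; the remaining +2.5 kcal/mol of the correction comes from zero-point energy and thermal enthalpy.

Whatever the class, over 22,021 computed steps in which two molecules become one, the largest with 28 non-hydrogen atoms, the corrections centre on a median of +18.1 kcal/mol, with four in five between +16.1 kcal/mol and +19.7 kcal/mol; a step of an unknown class can go by this: add 18.1 kcal/mol to its electronic reaction energy, give or take 2.0 kcal/mol. That count is mostly of cycloadditions, though, and a whole class of any kind can lie outside its margin, often at about 15 kcal/mol.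

Within the class, over 586 counted steps, the correction has its median at +18.7 kcal/mol; +17.4 kcal/mol to +20.2 kcal/mol holds four of five; this step's own correction lies inside that range.

The reaction energy in free energy of a further step of this class is estimated by its electronic reaction energy plus 18.7 kcal/mol, the margin being 1.5 kcal/mol, as far as that range reaches from the median; such a margin covers the correction alone and says nothing of how accurate either reaction energy is.

Worked on this step, the rule by the count of molecules gives 8.1 kcal/mol; computed: 7.8 kcal/mol; 0.3 kcal/mol apart, inside the count's margin of 2.0 kcal/mol.

By the class's median, -10.0 kcal/mol plus 18.7 kcal/mol, the estimate for this step is 8.7 kcal/mol: a gap of 0.9 kcal/mol to the computed 7.8 kcal/mol, inside the class's margin of 1.5 kcal/mol; of the two the rule by the count of molecules lands nearer.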